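Start at the reactant end of the path, with every bond still as drawn in `C=C[C:6](O)([C-:3]=[NH2+:1])[C:9](=O)O`. C6 is a carbon with four different neighbours: a vinyl group, a hydroxyl group, the carboxylic acid carbon C9, and C3. C3 is drawn with a negative formal charge and a double bond to N1, and N1 carries two hydrogens and a positive formal charge. Apart from C6 and N1, C3 has no neighbour at all.

The product is `C=C/[C:6](O)=[C:3](/[C:9](=O)O)[NH2:1]`. Here the acid group sits on C3, which is now also bonded to a plain amino group, and C6 keeps its hydroxyl and vinyl groups. Reading one drawing against the other, the list of changes is short. C9-C3 forms. C9-C6 breaks. C6-C3 rises to a double bond, and C3-N1 drops to a single bond. The acid carbon moves from one carbon to its neighbour, so at the transition state C9, C6 and C3 make up a ring of three atoms, and the formal charges are gone at the product end.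

For anyone who wants to picture this shift, three questions are open. Does the acid group let go of C6 and then find C3, or is it held by both carbons on its way across? Where along the way does the top of the hill lie? And how high is that hill?

Two conventions come in here, to make the numbers readable: the bond orders are of Wiberg's kind, in the IAO basis, and barriers are counted from the minimum at the reactant end of the path; unless something else is named they are given in electronic energy, in the gas phase, at B3LYP-D3(BJ)/def2-SVP.

The thing to look at on the way up is the acid carbon and its two contacts, the old one to C6 and the new one to C3. The calculation gives this much for them: 25% into the stretch of the path in which the bonds change, the electronic energy at B3LYP-D3(BJ)/def2-SVP in the gas phase stands at 18.0 kcal/mol above the minimum at the reactant end of the path; C9-C3 is 2.05 Å long (bond order 0.17), C9-C6 is 1.73 Å long (0.69).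

On the question of order, the calculation finds that along the path C9-C6 and C9-C3 change together. As for the top, the transition state comes at 46% of the stretch of the path in which the bonds change.

Now the height. For the migration the calculation gives a 23.7 kcal/mol barrier in electronic energy above the minimum at the reactant end of the path at B3LYP-D3(BJ)/def2-SVP in the gas phase. With the second method on the same geometries it gives a 27.2 kcal/mol barrier in electronic energy above the minimum at the reactant end of the path at ωB97M-V/def2-TZVP//B3LYP-D3(BJ)/def2-SVP in the gas phase.

What remains is the far side of the hill, close to the end of the stretch. The same two contacts of C9 are again the ones to watch, along with the energy that goes with them. In the calculation, 98% into the stretch of the path in which the bonds change, the electronic energy at B3LYP-D3(BJ)/def2-SVP in the gas phase stands at 0.1 kcal/mol above the minimum at the reactant end of the path; C9-C3 is 1.52 Å long (bond order 0.95), C9-C6 is 2.17 Å long (0.10).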